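`COC[NH2+:4][BH3-:9].C1CC1[N:7]=[CH2:3]>>COC[NH:4][BH2:9].C1CC1[NH:7][CH3:3]` is the methoxymethyl member, `CCC[NH2+:4][BH3-:9].C1CC1[N:7]=[CH2:3]>>CCC[NH:4][BH2:9].C1CC1[NH:7][CH3:3]` the propyl member.

The pair shown is made of two reactions of a single class: from left to right as drawn, a transfer of two hydrogens from an amine borane to an imine each time.

Same in both: the imine partner, where C3 is a methylene end double-bonded to N7 and N7 carries a cyclopropyl group. Same too, the named atoms on the amine borane: N4 bonded to B9, H4 on N4, H9 on B9. The left-hand side of each member holds that amine borane, with a formal plus on N4 and a formal minus on B9, plus the imine. The right-hand side holds a molecule with N4 and B9 still bonded but no formal charges, plus an amine in which N7 bears the former H4 and C3 is a methyl carbon bearing the former H9. Note that this amine is the identical molecule in both members.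

Two bonds form, H4-N7 and H9-C3. Two break, H4-N4 and B9-H9. C3-N7 is double on the left-hand side and single on the right-hand side.

The changed group is the one on N4: methoxymethyl in the methoxymethyl member, propyl in the propyl member. On both sides it stands directly on N4, an atom whose bonds change. Each chain runs three heavy atoms out from N4: a methylene carbon on N4, then oxygen in the methoxymethyl member or a methylene carbon in the propyl member, then a methyl carbon. That middle atom is two bonds from N4.

Either member's reaction energy is a difference between the separate, relaxed molecules of the two sides: right-hand side less left-hand side; reactants and products keep their gas-phase structures, and the solvent model is applied to these in a single-point calculation; lower means further towards the negative; at 1.0 kcal/mol or less apart, two reaction energies are too close to call; neither the kind of energy nor the level changes: each number is an electronic reaction energy at B3LYP-D3(BJ)/def2-SVP.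

The reaction energies in the gas phase are -30.0 kcal/mol (the methoxymethyl member) and -28.8 kcal/mol (the propyl member), so that the methoxymethyl member lies 1.2 kcal/mol lower.

In a conductor-like polarizable continuum model of acetonitrile the methoxymethyl member shows a reaction energy of -21.4 kcal/mol, the propyl member one of -18.9 kcal/mol; the two differ by 2.5 kcal/mol, with the methoxymethyl member the lower.

The propyl member's reaction energy less the methoxymethyl member's equals the energy of an exchange on paper, in which the propyl member's reaction runs forwards and the methoxymethyl member's backwards.

Putting the conductor-like model of acetonitrile in place of the gas phase shifts the methoxymethyl member's reaction energy by +8.6 kcal/mol and the propyl member's by +9.9 kcal/mol: the difference goes from +1.2 kcal/mol to +2.5 kcal/mol, a change of 1.3 kcal/mol.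

For 151 pairs from 125 reactions of the class, the median shift of a reaction energy is 10.8 kcal/mol in size, the median change of a difference 0.5 kcal/mol; eight in ten differences change by 1.1 kcal/mol or less; a lower member can be named in the gas phase in 95 pairs: in the conductor-like model of acetonitrile the same member is lower in 91, the other in none, and the call is too close in 4; this pair was itself counted.

If a further pair from the class is to be judged, the difference in the gas phase serves as the estimate in the conductor-like model of acetonitrile, to within 1.1 kcal/mol eight times out of ten; the ranking is kept in 91 of 95 ranked pairs; single reaction energies are shifted at least twice as much, 10.8 kcal/mol against 0.5 kcal/mol in the median; what is measured is the change of medium, not the error of the continuum model.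

Carried over unchanged, this pair's difference would be off by 1.3 kcal/mol, outside the 1.1 kcal/mol allowed; the methoxymethyl member stays the lower member, in the gas phase and in the conductor-like model of acetonitrile.

How often such an estimate holds was counted on some computed cases of the class; for further cases it may hold less often.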